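`[CH2:7]=[NH+:8][CH2-:5].COC[CH:9]=[C:2](C)C`

One group changes between the two alkenes, and it sits on C9: methoxymethyl in `COC[CH:9]=[C:2](C)C`, ethoxycarbonyl in `CCOC(=O)[CH:9]=[C:2](C)C`. Everything else is shared: C2 carries two methyl groups in both, and the partner in both is `C=[NH+][CH2-]`. For the methoxymethyl member the reaction is `[CH2:7]=[NH+:8][CH2-:5].COC[CH:9]=[C:2](C)C>>COC[C@@H:9]1[CH2:7][NH:8][CH2:5][C:2]1(C)C`. Two bonds form, C7-C9 and C5-C2, and a ring of five atoms closes, made up of C9, C7, N8, C5 and C2. C9 gains one of these bonds, and the varied group stands directly on it. C2, the other alkene carbon, gains the other new bond.

Three questions stand open. What does the swap do to the barrier? What happens to C7-C9, the bond at the changed atom? And what happens to C5-C2, at the neighbouring alkene carbon?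

The barrier comes before anything else. Energies are given in electronic energy at ωB97M-V/def2-TZVP//B3LYP-D3(BJ)/def2-SVP in the gas phase and a barrier is counted from the separated molecules, unless something else is named. In the calculation, from the methoxymethyl member to the ethoxycarbonyl member the barrier in electronic energy above the separated molecules at ωB97M-V/def2-TZVP//B3LYP-D3(BJ)/def2-SVP in the gas phase goes down by 5.3 kcal/mol, from 0.9 kcal/mol to -4.4 kcal/mol. For comparison, the barrier in electronic energy above the separated molecules at B3LYP-D3(BJ)/def2-SVP in the gas phase for the ethoxycarbonyl member, -7.5 kcal/mol, is lower than that for the methoxymethyl member, -3.1 kcal/mol.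

How does each transition state look? Both are endo, and the ethoxycarbonyl member's is s-cis in its carbonyl group. By bond order is meant the Wiberg bond order in the IAO basis, by charge the IAO charge, at B3LYP-D3(BJ)/def2-SVP. The transition state is early in both members.

Start at the changed carbon: how long is C7-C9 in each member? C7-C9 at the transition state of the methoxymethyl member, 2.49 Å, is shorter than that bond at the transition state of the ethoxycarbonyl member, 2.70 Å. Then the neighbouring alkene carbon: how long is C5-C2? C5-C2 at the transition state of the ethoxycarbonyl member, 2.44 Å, is shorter than that bond at the transition state of the methoxymethyl member, 2.48 Å.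

Within each member, how do the two new bonds compare? C7-C9 at the transition state of the methoxymethyl member, 2.49 Å, and C5-C2, 2.48 Å, are about the same, and C5-C2 and C7-C9 are about equally far along at the transition state of the methoxymethyl member. For the other member, C7-C9 at the transition state of the ethoxycarbonyl member, 2.70 Å, is longer than C5-C2, 2.44 Å.

Where does the step end once the ring is closed? The reaction energy in electronic energy between the separate, relaxed molecules of the two sides at ωB97M-V/def2-TZVP//B3LYP-D3(BJ)/def2-SVP in the gas phase for the methoxymethyl member, -72.2 kcal/mol, is lower than that for the ethoxycarbonyl member, -70.6 kcal/mol.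

What charges sit on the reacting carbons? On the dipole's side, the two members are about the same in the charge on C7 and the charge on C5, all at the transition state. On the alkene, at the carbon with the varied group, the charge on C9 at the transition state of the ethoxycarbonyl member, -0.25 e, is more negative than that at the transition state of the methoxymethyl member, -0.20 e. At C2, the charge on C2 at the transition state of the methoxymethyl member, 0.01 e, is more negative than that at the transition state of the ethoxycarbonyl member, 0.06 e.

Does the charge on C2 go along with the barrier in this pair?

In this pair the lower barrier in electronic energy above the separated molecules at ωB97M-V/def2-TZVP//B3LYP-D3(BJ)/def2-SVP in the gas phase goes with the more positive charge on C2 at the transition state.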